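`[Pd+:1]<-1(<-[P:6](c2ccccc2)(CCC[P:2]1(c1ccccc1)c1ccccc1)c1ccccc1)[CH2:3][CH2:4]c1cccc2c1OS(=O)(=O)N=C2`

Our organic partner is a short carbon chain held on Pd1 through C3, and its far carbon, C4, carries H4 and a benzene ring. That ring is fused to a cyclic sulfamate imine: the sulfonyl sulfur sits between the ring oxygen and the imine nitrogen, and C4 attaches beside the carbon bearing that oxygen. Here is the step on our board: `[Pd+:1]<-1(<-[P:6](c2ccccc2)(CCC[P:2]1(c1ccccc1)c1ccccc1)c1ccccc1)[CH2:3][CH2:4]c1cccc2c1OS(=O)(=O)N=C2>>[PdH+:1]<-1<-2(<-[P:6](CCC[P:2]2(c2ccccc2)c2ccccc2)(c2ccccc2)c2ccccc2)<-[CH:4](c2cccc3C=NS(Oc32)(=O)=O)=[CH2:3]1`

As drawn, the step is a beta-hydride elimination at cationic palladium. Reading the drawing around the metal, we mark the bonds that change. In the drawing Pd1-H4 forms while C4-H4 breaks; C4 joins Pd1 as part of the bound alkene. The ligands on Pd1 at the start include bis(diphenylphosphino)propane. It is not drawn, but at the start H4 and C4 are already held by Pd1, an agostic contact. OrbMol v2 (a neural network potential) gave both energies and geometries.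

A forecaster saw a note on the starting form, the drawing and the kind of step, and no number. The forecaster took the start for a strongly prepared species: the electron-poor cationic palladium had one open site, C4-H4 already leaned onto it and was stretched, and so little reorganisation remained that only a small barrier seemed likely. Both phosphorus atoms of the wide, bulky chelate were judged to stay bound, with some crowding of the square plane, and a hydride arriving opposite or near P6 was charged a modest cost, as a hydride dislikes a strong donor facing it. C3 remaining opposite P2 seemed a reasonable arrangement. The electron-withdrawing ring on C4 was read in opposing ways: it made the benzylic hydrogen less hydridic and weakened the agostic contact, yet the developing alkene gained conjugation with that ring. That alkene was taken for a weak donor to the cation, with back-donation from the hydride-rich metal partly making up for it. The end was placed slightly above the start and the saddle point late, near the end, with Pd1-H4 almost fully formed and C4-H4 well stretched, though those energies stayed close.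

Now we put the calculation beside that story, and we follow the moving hydrogen first. C4-H4 runs from 1.18 Å in the first minimum to 1.67 Å at the transition state. Pd1-H4 goes from 1.59 Å at the saddle point to 1.56 Å in the second minimum. The guess for C4-H4 at the saddle, 1.50 Å, proved 0.17 Å too short, and the forecast of 1.61 Å for Pd1-H4 at the saddle was 0.02 Å too long.

Next we turn to the carbons on the metal. In the first minimum Pd1-C4 is 2.36 Å, at the transition state 2.26 Å. Pd1-C3 moves from 2.03 Å in the first minimum to 2.15 Å at the saddle point and to 2.29 Å in the second minimum. At the transition state C3-C4 comes to 1.41 Å; it is 1.50 Å in the first minimum and 1.36 Å in the second minimum. The angle C4-H4-Pd1 moves from 88° at the transition state to 70° in the second minimum.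

Then we check the chelate. In the first minimum Pd1-P6 is 2.25 Å, at the transition state 2.33 Å, in the second minimum 2.38 Å, and at the saddle point Pd1-P2 is 2.29 Å; it is 2.35 Å in the first minimum and 2.25 Å in the second minimum. At the start C3 stands across Pd1 from P2, at the end the former H4 from P6, and no rearranged form was examined.

How much does the step cost? OrbMol v2 approximates ωB97M-V/def2-TZVPD, and a small network taught at that level on like steps corrected the electronic energies. The complex holds a single positive charge, with no counterion. Counting starts at the starting minimum, in gas-phase electronic energy, if nothing else is said. On the board we write a 4.3 kcal/mol barrier in electronic energy. A single initial conformer lies behind the barrier. The guess for the barrier in electronic energy, 5.0 kcal/mol, lay 0.7 kcal/mol too high. The end lies 1.3 kcal/mol above the start in electronic energy, and on the end minus the start in electronic energy the forecaster said 3.0 kcal/mol, which is 1.7 kcal/mol too high. We also note 3.8 kcal/mol as the free energy of activation at 298 K and one atmosphere (low modes treated after Grimme). In free energy at 298 K the end lies at 1.1 kcal/mol against the start. The thermal terms come from the potential without the correction. Electronic energies hold no zero-point energy, and a hydrogen moves in this step. In one direction, forward or back, the barrier is near the error of the method. Just this one step of the cycle was calculated.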